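`CC(=O)[CH:8]=[N+:7]=[N-:3].CC/[CH:9]=[CH:6]/C`

The ring in which the bonds change at the transition state has five atoms, C8, N7, N3, C9 and C6, and the reaction that passes through it is drawn as `CC(=O)[CH:8]=[N+:7]=[N-:3].CC/[CH:9]=[CH:6]/C>>CC[C@H:9]1[N:3]=[N:7][C@@H:8](C(C)=O)[C@@H:6]1C`.

Where do these five atoms come from? The diazo ketone `CC(=O)[CH:8]=[N+:7]=[N-:3]` supplies C8, N7 and N3, a chain of three atoms drawn with a double bond from C8 to N7 and another from N7 to N3. N7 bears a formal positive charge and N3 a formal negative charge. C8 bears one hydrogen and the acetyl group. The alkene `CC/[CH:9]=[CH:6]/C` supplies C9 and C6, joined by a double bond drawn trans. C6 bears the methyl group, C9 bears the ethyl group, and each of them bears one hydrogen.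

Which end meets which? The chain has two ends, C8 and N3, and the alkene offers two carbons, C6 and C9. The labels of the product settle the pairing. C8-C6 forms and N3-C9 forms, both in the same step. The carbon with the acetyl group is therefore bonded to the carbon with the methyl group, and the carbon with the ethyl group is bonded to nitrogen.

What becomes of the old bonds? C8-N7 drops to a single bond. C6-C9 drops to a single bond. N7-N3 is drawn as a double bond on both sides of the arrow, and neither nitrogen bears a formal charge in the product.

What stands at the end? The product `CC[C@H:9]1[N:3]=[N:7][C@@H:8](C(C)=O)[C@@H:6]1C` is a five-membered ring of three carbons and two adjacent nitrogens. No atom leaves on the way there. N7 is bonded to C8, and N3 is bonded to C9. C6, C8 and C9 are each drawn as stereocentres, and each bears one hydrogen.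

How high is the transition state of this step?

No structure was relaxed in a solvent: each number there rests on single points at the gas-phase geometries and is set against the gas phase; energies are electronic, at B3LYP-D3(BJ)/def2-SVP, the barrier counted from the complex of the two partners; 0.5 kcal/mol or less counts as about the same. The calculation gives a barrier of 22.6 kcal/mol in the gas phase.

Acetonitrile raises the barrier by 0.3 kcal/mol in the conductor-like model and lowers it by 0.1 kcal/mol in SMD: both count as about the same as in the gas phase. Toluene raises the barrier by 0.1 kcal/mol in the conductor-like model and lowers it by 0.1 kcal/mol in SMD: both count as about the same as in the gas phase. Between the two solvents in the conductor-like model the barrier differs by 0.2 kcal/mol, which counts as about the same.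

Charges are IAO charges. The labelled atoms are C8, N7, N3, C9 and C6 as drawn, and at them C8-C6 forms, N3-C9 forms, C8-N7 drops to a single bond and C6-C9 drops to a single bond. Signs aside, the labelled atoms bear 0.28 e less charge at the transition state than at the reactant end of the path. Take 100 steps computed alike whose labelled atoms bear over 0.10 e less charge, signs aside, at the transition state: acetonitrile in the conductor-like model lowers the barrier in 31 of them, leaves it about the same in 38 and raises it in 31; this step is among the 38 with about the same barrier; in SMD acetonitrile leaves this step's barrier about the same.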